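`CC[S+:7]([CH2:5][CH3:6])[CH-:4]c1ccc(Br)cc1`

The question is how high the barrier of the step below stands, and what that figure depends on. Sulfur S7 carries the formal positive charge and three carbon groups: a plain ethyl group, a second ethyl group made of C5 and C6, and C4. C4 carries the formal negative charge, one hydrogen and a bromophenyl ring, while H6 sits on the terminal carbon C6. Written out, the reaction is `CC[S+:7]([CH2:5][CH3:6])[CH-:4]c1ccc(Br)cc1>>[CH2:6]=[CH2:5].CC[S:7][CH2:4]c1ccc(Br)cc1`.

As drawn, from left to right, this step is an alpha',beta elimination of a free sulfonium ylide over five centres, the ylide carbon taking the beta hydrogen, giving an alkene and a sulfide.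

As drawn, H6-C6 breaks, the new H6-C4 bond forms, C5-S7 breaks and C6-C5 rises to a double bond. The forecaster reasoned that C4 would act as a strong internal base held close to the ethyl hydrogens. It thought that H6 would be poorly acidic on its own, and it expected considerable reorganization for a proton transfer between two carbons. The forecaster argued that the departing sulfide should be an excellent leaving group. The forecaster judged that the aryl ring would reduce the basicity of C4 and that the bromine would add to this effect, which should raise the barrier. For the reaction energy, the forecaster reasoned that the bond bookkeeping would be roughly balanced. It concluded that losing the charge separation and forming two neutral closed-shell molecules would take the step downhill.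

For the numbers that follow, the level is ωB97M-V/def2-TZVP//B3LYP-D3(BJ)/def2-SVP in the gas phase, the energies are given in electronic energy and a barrier is counted from the reactant at its lowest located minimum, unless something else is named. The calculation gives a barrier of 23.5 kcal/mol in electronic energy above the reactant at its lowest located minimum at ωB97M-V/def2-TZVP//B3LYP-D3(BJ)/def2-SVP in the gas phase. The blind forecast of 24.0 kcal/mol for the barrier in electronic energy above the reactant at its lowest located minimum at ωB97M-V/def2-TZVP//B3LYP-D3(BJ)/def2-SVP in the gas phase came out 0.5 kcal/mol too high, which counts as a hit.

The same saddle point can be quoted in other kinds of energy. The first correction brings a barrier of 21.1 kcal/mol in electronic energy with zero-point energy above the reactant at its lowest located minimum at ωB97M-V/def2-TZVP//B3LYP-D3(BJ)/def2-SVP in the gas phase. Next comes a barrier of 20.6 kcal/mol in enthalpy above the reactant at its lowest located minimum at ωB97M-V/def2-TZVP//B3LYP-D3(BJ)/def2-SVP in the gas phase. The thermal treatment then yields a barrier of 21.9 kcal/mol in free energy (harmonic, 1 atm) above the reactant at its lowest located minimum at ωB97M-V/def2-TZVP//B3LYP-D3(BJ)/def2-SVP in the gas phase.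

The treatment of low modes after Grimme gives each vibration an entropy between that of a harmonic oscillator and that of a free rotor, closer to the rotor the softer the vibration, while zero-point energy and enthalpy stay harmonic. That treatment yields a barrier of 21.6 kcal/mol in free energy (low modes after Grimme, 1 atm) above the reactant at its lowest located minimum at ωB97M-V/def2-TZVP//B3LYP-D3(BJ)/def2-SVP in the gas phase. The other standard state comes with a barrier of 21.9 kcal/mol in free energy (harmonic, 1 M) above the reactant at its lowest located minimum at ωB97M-V/def2-TZVP//B3LYP-D3(BJ)/def2-SVP in the gas phase and a barrier of 21.6 kcal/mol in free energy (low modes after Grimme, 1 M) above the reactant at its lowest located minimum at ωB97M-V/def2-TZVP//B3LYP-D3(BJ)/def2-SVP in the gas phase.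

The starting point of the count is open to choice as well. The second zero in the calculation yields a barrier of 22.3 kcal/mol in electronic energy above the minimum at the reactant end of the path at ωB97M-V/def2-TZVP//B3LYP-D3(BJ)/def2-SVP in the gas phase.

Now to where the step leads. The path has a reaction energy that comes to -22.0 kcal/mol in electronic energy between the minima at the two ends of the path at ωB97M-V/def2-TZVP//B3LYP-D3(BJ)/def2-SVP in the gas phase. It also has a reaction energy that comes to -23.1 kcal/mol in electronic energy between the minima at the two ends of the path at B3LYP-D3(BJ)/def2-SVP in the gas phase. The last figure is a reaction energy that comes to -19.4 kcal/mol in electronic energy between the separate, relaxed molecules of the two sides at ωB97M-V/def2-TZVP//B3LYP-D3(BJ)/def2-SVP in the gas phase. The blind forecast of -22.0 kcal/mol for the reaction energy in electronic energy between the separate, relaxed molecules of the two sides at ωB97M-V/def2-TZVP//B3LYP-D3(BJ)/def2-SVP in the gas phase came out 2.6 kcal/mol too low.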